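An acetyl group sits directly on one reacting carbon of each molecule, and the reaction as drawn is `CC(=O)[C:8]#[N+:7][O-:6].CC(=O)[C:2]#[CH:3]>>CC(=O)[c:8]1[n:7][o:6][c:2](C(C)=O)[cH:3]1`. The step drawn here, read from left to right, is a 1,3-dipolar cycloaddition of a nitrile oxide to an alkyne.

Each acetyl group is a carbonyl carbon bearing a methyl group, and it is bound through that carbonyl carbon to the reacting carbon. In the nitrile oxide, C8 carries the acetyl group and is triple-bonded to N7. N7 carries the formal plus charge and is singly bonded to O6, which carries the formal minus charge. The reacting atoms of this molecule are therefore a chain of three: C8, N7 and O6. In the alkyne, C2 carries the other acetyl group, C3 carries a hydrogen, and a triple bond joins C2 and C3. The two ends of this alkyne differ, so the drawing has to say which end goes where. It joins C8 to C3 and O6 to C2.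

Two bonds form: C8-C3 and O6-C2. C8-N7 and C3-C2, each a triple bond as drawn, become bonds of a ring. N7 and O6 stay joined. Nothing leaves: every atom of both molecules is still there on the right of the arrow, and the bonds within both acetyl groups stay as drawn. At the saddle point, the reacting atoms C8, N7, O6, C2 and C3 form a ring of five atoms.

The product is an isoxazole, with a new ring of five atoms and no formal charge on N7 or O6. C8 and C2 each bear an acetyl group, and C3, which lies between them, keeps its hydrogen.

Counted from the separated molecules; in this class two molecules meet at the saddle point; all at B3LYP-D3(BJ)/def2-SVP in the gas phase, the geometries and harmonic frequencies too. The energy that vibrations keep at absolute zero, the zero-point energy, differs between starting point and saddle point: that difference is added. This reaction's barrier: 2.7 kcal/mol in electronic energy, 3.3 kcal/mol with zero-point energy; the correction is +0.6 kcal/mol. Four in five of 118 counted reactions of the class show a correction from +0.3 kcal/mol to +1.0 kcal/mol, median +0.6 kcal/mol. What to try on a further reaction of the class: add 0.6 kcal/mol, allow a margin of 0.4 kcal/mol; at least four cases in five stayed inside that. Here: 3.3 kcal/mol by the sum, 3.3 kcal/mol by the calculation: 0.0 kcal/mol apart, inside the margin.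

How often such an estimate holds was counted on some computed cases of the class; for further cases it may hold less often.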